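In `C/[N:2]=[CH:4]/[CH:8]=[C:7](/c1ccc([N+](=O)[O-])cc1)[CH3:3]>>C[NH:2]/[CH:4]=[CH:8]\[C:7](c1ccc([N+](=O)[O-])cc1)=[CH2:3]`, the bond H3-N2 has to form and the bond H3-C3 has to break. As drawn, from left to right, this step is a [1,5] sigmatropic shift of hydrogen from a methyl group, cis to the imine carbon and facing the lone pair of nitrogen, to the nitrogen of a 1-azadiene, giving a dienamine. What else has to change between the two drawings? C3-C7 rises to a double bond and C8-C4 rises to a double bond, while C7-C8 drops to a single bond and C4-N2 drops to a single bond. The nitrophenyl ring stays on C7, and the methyl group stays on N2.

The drawing says nothing about what this costs, and a sceptic asks at once where any such number comes from. The saddle point and the minima on both sides were optimised at B3LYP-D3(BJ)/def2-SVP, and every other level here is a single point on those structures. So what has to be known? How high is the barrier at the level of the geometry, what does each other level give for this saddle point, and how far apart do those values stand?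

Energies are given in electronic energy at B3LYP-D3(BJ)/def2-SVP in the gas phase and a barrier is counted from the reactant at its lowest located minimum, unless something else is named. For the saddle point, the calculation arrives at a barrier of 24.5 kcal/mol in electronic energy above the reactant at its lowest located minimum at B3LYP-D3(BJ)/def2-SVP in the gas phase. What comes out when the dispersion term is taken away and the basis set is kept? That single point yields a barrier of 25.0 kcal/mol in electronic energy above the reactant at its lowest located minimum at B3LYP/def2-SVP//B3LYP-D3(BJ)/def2-SVP in the gas phase. And what of a change of basis set alone? Here the calculation has a barrier of 25.9 kcal/mol in electronic energy above the reactant at its lowest located minimum at B3LYP-D3(BJ)/def2-TZVP//B3LYP-D3(BJ)/def2-SVP in the gas phase. Two further levels remain, each with another functional and another basis set. One of them brings a barrier of 23.6 kcal/mol in electronic energy above the reactant at its lowest located minimum at PBE0-D3(BJ)/def2-TZVP//B3LYP-D3(BJ)/def2-SVP in the gas phase. The other brings a barrier of 26.9 kcal/mol in electronic energy above the reactant at its lowest located minimum at M06-2X/6-311+G(d,p)//B3LYP-D3(BJ)/def2-SVP in the gas phase.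

Now the other end of the path: what separates product from reactant? The level of the optimisation yields a reaction energy that comes to 1.9 kcal/mol in electronic energy between the reactant and the product, each at its lowest located minimum at B3LYP-D3(BJ)/def2-SVP in the gas phase. The single points then add a reaction energy that comes to 3.6 kcal/mol in electronic energy between the reactant and the product, each at its lowest located minimum at B3LYP/def2-SVP//B3LYP-D3(BJ)/def2-SVP in the gas phase. Beside that stands a reaction energy that comes to 1.8 kcal/mol in electronic energy between the reactant and the product, each at its lowest located minimum at B3LYP-D3(BJ)/def2-TZVP//B3LYP-D3(BJ)/def2-SVP in the gas phase. Next comes a reaction energy that comes to 1.5 kcal/mol in electronic energy between the reactant and the product, each at its lowest located minimum at PBE0-D3(BJ)/def2-TZVP//B3LYP-D3(BJ)/def2-SVP in the gas phase. The last entry is a reaction energy that comes to 0.9 kcal/mol in electronic energy between the reactant and the product, each at its lowest located minimum at M06-2X/6-311+G(d,p)//B3LYP-D3(BJ)/def2-SVP in the gas phase.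

Back to the barrier, and to the remaining question: how far does each level stand from the level of the geometry? Begin with the level that lacks the dispersion term. In electronic energy in the gas phase, the change from B3LYP-D3(BJ)/def2-SVP to B3LYP/def2-SVP//B3LYP-D3(BJ)/def2-SVP moves the barrier, counted from the reactant at its lowest located minimum, by 0.5 kcal/mol: the two values count as about the same. Then the change of basis set. In electronic energy in the gas phase, the change from B3LYP-D3(BJ)/def2-SVP to B3LYP-D3(BJ)/def2-TZVP//B3LYP-D3(BJ)/def2-SVP raises the barrier, counted from the reactant at its lowest located minimum, by 1.4 kcal/mol. Then the two further functionals, in the same sequence as before. In electronic energy in the gas phase, the change from B3LYP-D3(BJ)/def2-SVP to PBE0-D3(BJ)/def2-TZVP//B3LYP-D3(BJ)/def2-SVP moves the barrier, counted from the reactant at its lowest located minimum, by 0.9 kcal/mol: the two values count as about the same. In electronic energy in the gas phase, the change from B3LYP-D3(BJ)/def2-SVP to M06-2X/6-311+G(d,p)//B3LYP-D3(BJ)/def2-SVP raises the barrier, counted from the reactant at its lowest located minimum, by 2.4 kcal/mol.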